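A: `[Pd+:1](<-[P:6](c1ccccc1)(C)C)([c:2]1cccc(C)c1NC(c1cc2c(nc(s2)NC([C@@H]2OCCC2)=O)cc1)=O)<-[OH:4][B-:5]1([c:3]2ccc(F)cc2)OCCO1>>[Pd:1](<-[P:6](C)(c1ccccc1)C)(<-[OH:4][B:5]1OCCO1)([c:2]1c(NC(=O)c2cc3c(nc(NC(=O)[C@@H]4OCCC4)s3)cc2)c(C)ccc1)[c:3]1ccc(F)cc1` Start at the far end, with an oxolane ring whose carbon beside the ring oxygen carries an amide carbonyl.

B: That amide nitrogen sits on the thiazole carbon of a benzothiazole, and the benzo ring of that unit carries the carbonyl of a second amide.

A: The second amide nitrogen sits on an aryl carbon flanked by a methyl-bearing carbon and by C2, and C2 is bonded to Pd1. That brings us to the metal.

B: What supplies the shapes and energies for this step?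

A: Behind both energies and geometries stands a neural network potential, OrbMol v2.

B: Which other atoms does the drawing put on Pd1?

A: P6 and O4, both as electron donors, and the metal carries a positive charge.

B: What is P6?

A: P6 belongs to dimethylphenylphosphine.

B: And O4?

A: It is a hydroxy oxygen bonded to B5, the negatively charged boron. B5 also holds an ethanediolate ring and, through C3, a para-fluorophenyl group. That aryl group is the traveller.

B: What kind of step is this?

A: What happens here is a transmetalation from a bound boronate.

B: Where does C3 stand before anything happens?

A: The drawing leaves it out, but C3 bridges B5 and Pd1 from the start. At the start the angle Pd1-C3-B5 is 85°, at the transition state 77°.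

B: Which bonds take part in the move?

A: The bond Pd1-C3 is completed, and C3-B5 is lost. Pd1-C3 runs from 2.37 Å at the start to 2.16 Å at the transition state and to 2.05 Å at the end. At the start C3-B5 is 1.64 Å, at the transition state 2.04 Å.

B: What happens to the bonds already on the metal?

A: Pd1-C2 keeps the value 1.98 Å from start to end. Pd1-O4 passes from 2.14 Å at the start to 2.15 Å at the saddle point.

B: And the bond between B5 and O4?

A: B5-O4 goes from 1.54 Å at the start to 1.45 Å at the saddle and to 1.38 Å at the end.

B: How are the groups arranged on the metal during the transfer?

A: Around Pd1, C3 faces P6 and O4 faces C2 at the transition state.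

B: What reference stands behind these numbers?

A: The potential imitates ωB97M-V in def2-TZVPD.

B: And what does the climb cost?

A: The measure is gas-phase electronic energy, from the starting form, except where stated. This step has a barrier of 12.8 kcal/mol in electronic energy. The path started from one initial conformer. Thermal terms give 12.4 kcal/mol as the free energy of activation at 298 K (low modes treated after Grimme).

B: Where does the path finish?

A: The step ends 2.6 kcal/mol below its start in electronic energy. In free energy at 298 K the end lies at -2.7 kcal/mol against the start. The end form faces a barrier of 15.4 kcal/mol in electronic energy for the way back.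

B: Does this cover the whole catalytic sequence?

A: This is a single step of the cycle, from a complex taken as formed.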